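A first look at the structures: `COc1ccc([C@:7]2(C)[CH:2]=[CH:8][CH2:9][S:6]2(=O)=O)cc1>>COc1ccc(/[C:7](C)=[CH:2]\[CH:8]=[CH2:9])cc1.O=[S:6]=O`. The forecaster reasoned that the two carbon-sulfur bonds in this ring should be unequal. Sulfur sits in a five-membered ring with C7, C2, C8 and C9, and it carries two oxygens. C7 bears a methyl group and a para-methoxyphenyl group, while C9 is a plain methylene. The ring double bond is drawn between C2 and C8. On the right of the arrow the double bonds are drawn at C7-C2 and C8-C9, and C2-C8 is drawn single. Two bonds break here, C7-S6 and C9-S6, and sulfur leaves with its two oxygens. As drawn, from left to right, this step is a cheletropic loss of sulfur dioxide from a 3-sulfolene to a diene.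

The question for anyone holding this drawing is how far each bond has stretched at the top of the climb, and how high that top lies. The forecaster argued that benzylic conjugation and the methoxy group should stabilise any radical or cationic character developing at C7. It reasoned that C7-S6 should therefore stretch well ahead of C9-S6. To the forecaster, the plain methylene at C9 had no such stabilising group, so C9-S6 should stay shorter. The forecaster pictured both bonds only partly broken and the diene only partly formed, so the transition state should sit central along the path. The forecaster assumed that unsubstituted sulfolenes would need heating to lose sulfur dioxide. It argued that the groups on C7 should trim that barrier through partial benzylic stabilisation at the transition state. It also reasoned that conjugation of the diene with the aryl ring should help.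

Now to the calculation, starting with the two bonds that must go. The ring as optimised has C7-S6 measuring 1.91 Å at the reactant end of the path and C9-S6 measuring 1.84 Å. For the bond to the aryl-bearing carbon, the calculation has C7-S6 measuring 2.50 Å at the transition state, and the forecast of 2.60 Å for C7-S6 came out 0.10 Å too long, which counts as a hit. The methylene side comes to C9-S6 measuring 2.22 Å. The forecast of 2.20 Å for C9-S6 came out 0.02 Å too short, which counts as a hit. Set side by side, C9-S6 at the transition state, 2.22 Å, is shorter than C7-S6, 2.50 Å.

The rest of the molecule needs other measures. Charges are IAO charges and bond orders are Wiberg bond orders in the IAO basis, at B3LYP-D3(BJ)/def2-SVP. Along the path the bonds change in one stage. The two departing bonds show a bond order of 0.24 for C7-S6 at the transition state and a bond order of 0.40 for C9-S6. The next point of interest is the carbon frame that becomes the diene. Along the chain of C7, C2, C8 and C9 the calculation has a bond order of 1.32 for C7-C2, a bond order of 1.33 for C8-C9 and a bond order of 1.53 for C2-C8.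

The electrons have to go somewhere too, and the charges on the atoms that part company come next. For sulfur the pair is 1.86 e on S6 at the reactant end of the path and 1.47 e on S6 at the transition state. The carbon with the aryl ring shows -0.13 e on C7 at the reactant end of the path and 0.02 e on C7 at the transition state. The methylene end shows -0.44 e on C9 at the reactant end of the path and -0.35 e on C9 at the transition state.

How far have the two bonds travelled? C7-S6 has covered 67% of the way to its product bond order, and C9-S6 has covered 47% of the way to its product bond order. On average the two breaking bonds stand at 57% of their change in bond order. The blind forecast that the transition state would be central holds: this is a central transition state.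

That leaves the energy. Energies are given in electronic energy with zero-point energy at ωB97M-V/def2-TZVP//B3LYP-D3(BJ)/def2-SVP in the gas phase, unless something else is named, and a barrier is counted from the minimum at the reactant end of the path. The books on the whole step close with a reaction energy in electronic energy with zero-point energy between the minima at the two ends of the path at ωB97M-V/def2-TZVP//B3LYP-D3(BJ)/def2-SVP in the gas phase that comes to 8.3 kcal/mol. What remains is the height of the climb. Here the calculation arrives at a 28.9 kcal/mol barrier in electronic energy with zero-point energy above the minimum at the reactant end of the path at ωB97M-V/def2-TZVP//B3LYP-D3(BJ)/def2-SVP in the gas phase. The blind forecast of 29.0 kcal/mol for the barrier in electronic energy with zero-point energy above the minimum at the reactant end of the path at ωB97M-V/def2-TZVP//B3LYP-D3(BJ)/def2-SVP in the gas phase came out 0.1 kcal/mol too high, which counts as a hit.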